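`C[B:4](C)[C@H:8]1[CH:6]=[CH:9][CH:7]=[C:2]1Br`

The bond to make is B4-C6 and the bond to break is B4-C8, in the step `C[B:4](C)[C@H:8]1[CH:6]=[CH:9][CH:7]=[C:2]1Br>>C[B:4](C)[C@@H:6]1[CH:8]=[C:2](Br)[CH:7]=[CH:9]1`. As drawn, from left to right, this step is a [1,5]-sigmatropic shift of a boryl group around a cyclopentadiene ring.

What is the starting molecule? It is a cyclopentadiene whose ring has five carbon atoms, one of them saturated. That saturated carbon is C8, and it bears B4 and one hydrogen. B4 carries two methyl groups, so the boron atom is bonded to three carbons: those of the two methyl groups and C8. The ring neighbours of C8 are C6 and C2. C2 bears bromine, while C6, C9 and C7 bear one hydrogen each. The two double bonds of the ring are C6-C9 and C7-C2, and the single bond C9-C7 links them.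

Where does the boron atom end up? It ends up on C6, the ring neighbour of C8 that bears hydrogen. C6 and C8 are directly bonded in the reactant, and they remain so in the product. Every ring carbon stays in the ring, and each bond to hydrogen, to bromine and to a methyl group stays as drawn.

What must the ring bonds do? C8-C2 rises to a double bond. C9-C7 rises to a double bond. C6-C9 drops to a single bond. C7-C2 drops to a single bond.

What is new in the product, `C[B:4](C)[C@H:6]1[CH:9]=[CH:7][C:2](Br)=[CH:8]1`? C6 is now the saturated ring carbon and the drawn stereocentre, bearing the dimethylboryl group and one hydrogen. C8 now bears a hydrogen alone and stands between C6 and the bromine-bearing C2.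

B3LYP-D3(BJ)/def2-SVP for energies, geometries and harmonic frequencies alike, an ideal gas at 298.15 K and 1 atm; in this class one molecule passes through the saddle point, and barriers count from the reactant at its lowest located minimum. A Gibbs free energy of activation adds to the electronic barrier the changes in zero-point energy, thermal enthalpy and, times minus the temperature, entropy. 4.7 kcal/mol in electronic energy, 5.5 kcal/mol in free energy: a correction of +0.8 kcal/mol. By itself the entropy term is +1.5 kcal/mol: on one molecule's way to the saddle point, translation and nearly all rotation stay as they were. In the 46 reactions counted for this class the median correction is +0.8 kcal/mol, four in five from +0.3 kcal/mol to +1.2 kcal/mol; here it lies inside that range. For a further reaction of the class: its electronic barrier plus 0.8 kcal/mol, margin 0.5 kcal/mol: enough in at least four of five counted reactions. For this reaction the sum is 5.5 kcal/mol, the computed barrier 5.5 kcal/mol: a gap of 0.0 kcal/mol, inside the margin.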